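`CC(C)(C)O/[C:1]([CH:6]=[CH2:3])=[CH:11]/[CH:5]=[CH:4]\[CH3:10]>>CC(C)(C)O[C:1](=[CH:6]/[CH3:3])/[CH:11]=[CH:5]\[CH:4]=[CH2:10]`

`CCOC(=O)/[C:1]([CH:6]=[CH2:3])=[CH:11]/[CH:5]=[CH:4]\[CH3:10]>>CCOC(=O)[C:1](=[CH:6]/[CH3:3])/[CH:11]=[CH:5]\[CH:4]=[CH2:10]`

Read from left to right, both reactions drawn here are of one class: each is a [1,7]-sigmatropic hydrogen shift.

The same seven-carbon chain runs through the tert-butoxy member and the ethoxycarbonyl member, and the same atoms react in each. Each starting molecule is an open-chain triene with a methylene end at C3 and a methyl end at C10. Between those ends, the double bonds are C6-C3, C1-C11 and C4-C5. One hydrogen travels from end to end: H10-C10 breaks and H10-C3 forms. The double bonds shift along the chain in the same step. C10-C4 rises to a double bond, C5-C11 rises to a double bond and C1-C6 rises to a double bond, while C4-C5, C11-C1 and C6-C3 each drop to a single bond. The one change is the group on C1: a tert-butoxy group joined through its oxygen in the tert-butoxy member, an ethoxycarbonyl group joined through its carbonyl carbon in the ethoxycarbonyl member. Neither bond to H10 touches C1. It stands next to C6, and C6 is next to C3, the atom that takes up H10. Each product is again an open-chain triene, now with a methyl end at C3, a methylene end at C10 and the group on C1.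

The two barriers have the same kind of zero: the reactant at its lowest located minimum; the barriers are given at B3LYP-D3(BJ)/def2-SVP, in the gas phase, all of them; gaps of 1.0 kcal/mol or less are left uncalled; one set of geometries, from B3LYP-D3(BJ)/def2-SVP, serves both kinds of energy, and the harmonic frequencies come from there too; a zero-point-corrected energy holds the electronic energy and the zero-point energy of the harmonic vibrations.

In electronic energy, the tert-butoxy member has a barrier of 22.9 kcal/mol and the ethoxycarbonyl member one of 20.7 kcal/mol; the gap is 2.2 kcal/mol, and the lower barrier is the ethoxycarbonyl member's.

For the tert-butoxy member the barrier in the zero-point-corrected energy is 20.6 kcal/mol, for the ethoxycarbonyl member it is 18.3 kcal/mol; the gap is 2.3 kcal/mol, and the lower barrier is the ethoxycarbonyl member's.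

The change from electronic energy to the zero-point-corrected energy moves the tert-butoxy member's barrier by -2.3 kcal/mol and the ethoxycarbonyl member's by -2.4 kcal/mol; taken as the ethoxycarbonyl member's barrier less the tert-butoxy member's, the gap is -2.2 kcal/mol in electronic energy and -2.3 kcal/mol in the zero-point-corrected energy, a move of 0.1 kcal/mol.

Taking the counted pairs of the class together, 164 pairs of 66 reactions, a single barrier moves by a median of 2.6 kcal/mol, the gap of a pair by a median of 0.1 kcal/mol, signs left aside; eight of ten gaps stay within 0.2 kcal/mol; 102 of the pairs have a gap that is called in electronic energy: in the zero-point-corrected energy the order is kept in 97 of these, turned round in none and too close to call in 5; this pair is among those counted.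

As for a further pair of this class, the gap in electronic energy stands for the gap in the zero-point-corrected energy, give or take 0.2 kcal/mol in eight cases of ten; a barrier by itself moves by 2.6 kcal/mol in the median, at least twice as far as a gap (0.1 kcal/mol); none of these numbers says how accurate the harmonic treatment is.

Here the gap moves by 0.1 kcal/mol, which is within the allowance of 0.2 kcal/mol; and the order stands: the lower barrier is the ethoxycarbonyl member's in electronic energy and in the zero-point-corrected energy.

How often such an estimate holds was counted on some computed cases of the class; for further cases it may hold less often.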